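A: The forecaster saw the structures and the bonds that change, and it saw no number from any calculation. The reaction as drawn is `N(C[N:5]1CCNCC1)c1ccc(cc1)S(=O)(N)=O.[CH3:9][Br:2]>>c1(ccc(cc1)S(=O)(N)=O)NC[N+:5]1([CH3:9])CCNCC1.[Br-:2]`.

B: What surrounds the reacting atoms?

A: N5 is a ring nitrogen with three carbon neighbours. The methylene outside the ring joins it to a nitrogen on a benzene ring, and that ring bears the sulfonamide group. C9 is the methyl carbon of the bromomethane. N5-C9 forms and C9-Br2 breaks.

B: How would you name the step?

A: In kind, the step is an SN2 attack on an alkyl halide by a tertiary amine.

B: What did the forecaster make of the energy?

A: The forecaster reasoned that a neutral amine would attack C9 from the back and expel bromide. It argued that the charge separation would be paid for almost entirely by attraction within the transition state. The forecaster thought that N5 should be a reasonably good nucleophile. It reasoned that the neighbouring nitrogen and the sulfonamide-bearing ring should trim that donor power slightly.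

B: Did it see anything helping the reaction?

A: The forecaster judged that C9 would be an open electrophile. It thought that the large substrate could help stabilise the growing charge.

B: And the cost of bringing two molecules together?

A: The forecaster argued that joining two molecules into one should add a free energy cost to the electronic barrier.

B: What did it picture for the two changing bonds?

A: The forecaster expected C9-Br2 to be stretched beyond its normal length. It expected N5-C9 to be longer than a finished ammonium bond but substantially formed.

B: What stands behind the numbers we compare this with?

A: OrbMol v2 (a neural network potential) gave both geometries and energies. Throughout, gas-phase free energy (Grimme's treatment of low modes, 298 K, 1 atm) is meant, counted from the separated molecules, where nothing else is named.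

B: How high does the barrier lie?

A: The step comes out with a 39.2 kcal/mol barrier. The blind guess of 28.0 kcal/mol for the barrier turned out 11.2 kcal/mol too low. The path was traced from one initial conformer.

B: What does the saddle point look like?

A: GFN2-xTB provided both the charges and the Wiberg bond orders. The calculation assigns N5-C9 with a bond order of 0.39 at the saddle and C9-Br2 with a bond order of 0.56. The three reacting atoms show an angle N5-C9-Br2 of 179° at the saddle.

B: Take the breaking bond, C9-Br2, in lengths.

A: The optimised structures have C9-Br2 at 1.94 Å at the start of the path and C9-Br2 at 2.48 Å in the transition state. The forecast of 2.50 Å for C9-Br2 was 0.02 Å too long.

B: And the new bond, N5-C9?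

A: The computed structures have N5-C9 of length 1.52 Å at the end of the path and N5-C9 at 1.92 Å in the transition state. The guess of 2.02 Å for N5-C9 turned out 0.10 Å too long. The potential was built to copy ωB97M-V/def2-TZVPD.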